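`CC[C@@:9]1(c2ccncc2)[CH2:8][C:5](=O)[O:7]1`

A: Which groups sit on the reacting atoms of this beta-lactone, and which bonds change when it comes apart?

B: Begin with the drawing, where C9 carries an ethyl group and a pyridine ring, joined through the ring carbon para to the nitrogen, and C8 beside it is a methylene: `CC[C@@:9]1(c2ccncc2)[CH2:8][C:5](=O)[O:7]1>>CC[C:9](c1ccncc1)=[CH2:8].O=[C:5]=[O:7]`. The step drawn here, read from left to right, is a loss of carbon dioxide from a beta-lactone ([2+2] cycloreversion to an alkene). The reactant is a single molecule, and its lactone ring has four atoms. Around that ring run C9, C8, C5 and O7, and C9 is drawn as a stereocentre. C5 is the carbonyl carbon, with its carbonyl oxygen outside the ring, and O7 is the ring oxygen, linking C5 to C9. The product side has two molecules. One is the alkene `[CH2:8]=[C:9](CC)c1ccncc1`, with C8 as its methylene end and C9 as the end that bears the ethyl group and the pyridine ring. The other is carbon dioxide, `O=[C:5]=[O:7]`, made up of C5, O7 and the carbonyl oxygen. The C8-C5 bond breaks, and the C9-O7 bond breaks. The C8-C9 bond rises to a double bond, and the O7-C5 bond rises to a double bond. In the alkene, C9 is no stereocentre.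

A reaction energy is the difference between the separate, relaxed molecules of the two sides; the geometries come from B3LYP-D3(BJ)/def2-SVP and stay the same at both levels; the comparison is of electronic energies in the gas phase. For this step the calculation gives a reaction energy of -7.8 kcal/mol at B3LYP-D3(BJ)/def2-SVP and of -13.7 kcal/mol at B3LYP-D3(BJ)/def2-TZVP: the reaction energy shifts by -5.9 kcal/mol. Among the 172 steps counted for this class, the median shift is -6.0 kcal/mol and eight of ten fall between -6.7 kcal/mol and -5.1 kcal/mol; this step is among those counted and lies inside that span. On a further step of the class, its reaction energy at B3LYP-D3(BJ)/def2-SVP less 6.0 kcal/mol stands for the one at B3LYP-D3(BJ)/def2-TZVP, allowing 0.9 kcal/mol, that span's farthest reach from its median; the margin is on the shift between the two levels alone, not on how accurate either level is. This step by the rule: -7.8 kcal/mol less 6.0 kcal/mol comes to -13.8 kcal/mol; the calculation at B3LYP-D3(BJ)/def2-TZVP has -13.7 kcal/mol; 0.1 kcal/mol apart, inside the margin.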